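Two bonds have to be made in `c1csc([C:5]#[N+:6][O-:7])c1.CC(=O)O[CH:3]=[CH2:9]>>CC(=O)O[C@@H:3]1[O:7][N:6]=[C:5](c2cccs2)[CH2:9]1`: C5-C9 and O7-C3. Nothing is broken outright as drawn. Note to self: read the left side carefully. In the nitrile oxide partner, C5 carries the thiophene ring and is triply bonded to N6. N6 bears the plus charge and is singly bonded to O7, which bears the minus charge. In the other partner, C3 carries the acetoxy group and is doubly bonded to C9, the methylene end.

Now the right side. C9-C3 drops to a single bond, and C5-N6 is drawn double there. N6 and O7 carry no formal charge any more. C5 has three neighbours instead of two: the thiophene ring, N6 and C9. O7 has two neighbours, N6 and C3, and C3 ends up holding two oxygens, O7 and the acetoxy oxygen. C9 is now a ring methylene between C5 and C3. The new ring holds five atoms: C3, O7, N6, C5 and C9.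

As drawn, from left to right, this step is a 1,3-dipolar cycloaddition of a nitrile oxide to an alkene.

Ground rules for these notes: the level is B3LYP-D3(BJ)/def2-SVP in the gas phase, the energies are given in electronic energy and a barrier is counted from the complex of the two partners, unless something else is named. Also, the bond orders are of Wiberg's kind, in the IAO basis. The path runs in one stage.

Things to pin down from the path: the lengths and bond orders of C5-C9 and O7-C3, the height of the barrier, the reaction energy. And where does the transition state lie? The transition state lies at 31% of the stretch of the path in which the bonds change. How far have the bond changes come there? Judged by how far the bond changes have come at the transition state, 26% on average (under 40% early, over 60% late), the transition state is early; the per cent of the stretch says where it lies on the way, which is another measure.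

The atoms to watch are C5, C9, O7 and C3: the point at 31% of the stretch of the path in which the bonds change has an electronic energy at B3LYP-D3(BJ)/def2-SVP in the gas phase of 15.9 kcal/mol above the complex of the two partners, with 2.17 Å for C5-C9 (bond order 0.31), 2.31 Å for O7-C3 (0.21).

How high is the barrier? The calculation finds a barrier that comes to 15.9 kcal/mol in electronic energy above the complex of the two partners at B3LYP-D3(BJ)/def2-SVP in the gas phase. Beside it stands a barrier that comes to 17.1 kcal/mol in electronic energy above the complex of the two partners at ωB97M-V/def2-TZVP//B3LYP-D3(BJ)/def2-SVP in the gas phase.

Next stop, the same pairs of atoms, C5 with C9 and O7 with C3: the point at 77% of the stretch of the path in which the bonds change has an electronic energy at B3LYP-D3(BJ)/def2-SVP in the gas phase of 11.9 kcal/mol below the complex of the two partners, with 1.60 Å for C5-C9 (bond order 0.91), 1.87 Å for O7-C3 (0.66).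

The path goes on beyond the point at 77% of that stretch: the energy there is still 27.1 kcal/mol above the minimum at the product end of the path. The step as a whole comes out with a -39.0 kcal/mol reaction energy in electronic energy between the minima at the two ends of the path at B3LYP-D3(BJ)/def2-SVP in the gas phase. This step's reaction energy is better taken from ωB97M-V/def2-TZVP, which on the same geometries gives -49.7 kcal/mol.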